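`N#CC[N:2]=[N+:5]=[N-:7].COC(OC)/[CH:6]=[CH:4]\C`

Start with what sits on the reacting atoms. The azide is a chain of three nitrogens: N2 at one end carries a cyanomethyl group, N5 is the middle atom, and N7 at the other end carries no group at all. On the alkene, C6 carries the carbon with the two methoxy groups, and C4 carries a methyl group. So the two ends of the azide differ, and the two alkene carbons differ as well. As drawn, the reaction is `N#CC[N:2]=[N+:5]=[N-:7].COC(OC)/[CH:6]=[CH:4]\C>>COC(OC)[C@@H:6]1[N:2](CC#N)[N:5]=[N:7][C@@H:4]1C`

The step drawn here, read from left to right, is a 1,3-dipolar cycloaddition of an azide to an alkene. N2-C6 forms and N7-C4 forms, and these two new bonds close a five-membered ring. C6-C4 drops to a single bond, and N2-N5 drops to a single bond.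

How high is the climb to the saddle point for this pair? Which number should a chemist quote, given that one saddle point can carry several? And how far does that number move with the kind of energy, the method and the medium?

One convention comes first: unless something else is named, barriers are counted from the separated molecules and given in electronic energy, in the gas phase, at ωB97M-V/def2-TZVP//B3LYP-D3(BJ)/def2-SVP. The calculation finds a barrier of 17.1 kcal/mol in electronic energy above the separated molecules at ωB97M-V/def2-TZVP//B3LYP-D3(BJ)/def2-SVP in the gas phase.

That figure is the starting point for the kinds of energy. The next rung is a barrier of 18.6 kcal/mol in electronic energy with zero-point energy above the separated molecules at ωB97M-V/def2-TZVP//B3LYP-D3(BJ)/def2-SVP in the gas phase. Enthalpy gives a barrier of 17.9 kcal/mol in enthalpy above the separated molecules at ωB97M-V/def2-TZVP//B3LYP-D3(BJ)/def2-SVP in the gas phase.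

The next quantity is the one that enters the rate of a step: the full thermodynamic cost of reaching the saddle point from the starting molecules at a given temperature and standard state.

The harmonic treatment gives a barrier of 32.8 kcal/mol in free energy (harmonic, 1 atm) above the separated molecules at ωB97M-V/def2-TZVP//B3LYP-D3(BJ)/def2-SVP in the gas phase. With the low modes treated after Grimme, the figure is a barrier of 33.0 kcal/mol in free energy (low modes after Grimme, 1 atm) above the separated molecules at ωB97M-V/def2-TZVP//B3LYP-D3(BJ)/def2-SVP in the gas phase. A change of standard state then gives a barrier of 30.9 kcal/mol in free energy (harmonic, 1 M) above the separated molecules at ωB97M-V/def2-TZVP//B3LYP-D3(BJ)/def2-SVP in the gas phase. The Grimme treatment on that same standard state gives a barrier of 31.1 kcal/mol in free energy (low modes after Grimme, 1 M) above the separated molecules at ωB97M-V/def2-TZVP//B3LYP-D3(BJ)/def2-SVP in the gas phase.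

Now keep the structures and change the method. On the geometries optimised at B3LYP-D3(BJ)/def2-SVP, the saddle point's and those of the minima on both sides, the barrier in electronic energy above the separated molecules in the gas phase comes to 9.2 kcal/mol at B3LYP-D3(BJ)/def2-SVP, 8.7 kcal/mol at B3LYP-D3(BJ)/6-31G(d), 15.6 kcal/mol at B3LYP-D3(BJ)/def2-TZVP and 17.1 kcal/mol at ωB97M-V/def2-TZVP. Take the geometry's own level as the reference. From B3LYP-D3(BJ)/def2-SVP to B3LYP-D3(BJ)/6-31G(d)//B3LYP-D3(BJ)/def2-SVP the barrier, counted from the separated molecules, moves by 0.5 kcal/mol: the two values count as about the same; both barriers are in electronic energy in the gas phase. Going on to the other basis set, from B3LYP-D3(BJ)/def2-SVP to B3LYP-D3(BJ)/def2-TZVP//B3LYP-D3(BJ)/def2-SVP the barrier, counted from the separated molecules, rises by 6.4 kcal/mol; both barriers are in electronic energy in the gas phase.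

Last comes the medium. One solvent appears under two continuum models. The barrier, counted from the separated molecules, rises by 4.2 kcal/mol on the way from the gas phase into a conductor-like polarizable continuum model of acetonitrile, at B3LYP-D3(BJ)/def2-SVP, in electronic energy. The barrier, counted from the separated molecules, rises by 3.0 kcal/mol on the way from the gas phase into the SMD (solvation model based on density) continuum model of acetonitrile, at B3LYP-D3(BJ)/def2-SVP, in electronic energy. A second solvent appears under one model: the barrier, counted from the separated molecules, rises by 2.3 kcal/mol on the way from the gas phase into a conductor-like polarizable continuum model of toluene, at B3LYP-D3(BJ)/def2-SVP, in electronic energy.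

That leaves the far side of the saddle point, where the ring is closed. The step has a reaction energy of -23.1 kcal/mol in electronic energy between the minima at the two ends of the path at B3LYP-D3(BJ)/def2-SVP in the gas phase. The step has a reaction energy of -28.5 kcal/mol in electronic energy between the minima at the two ends of the path at ωB97M-V/def2-TZVP//B3LYP-D3(BJ)/def2-SVP in the gas phase.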